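`C1CC1[N+:5](=[CH2:7])[O-:3].C/[N:6]=[CH:4]/CC(F)F`

On the nitrone side, two reacting atoms hang on N5: the methylene end C7 and the formally negative O3. N5 itself carries the formal positive charge and a cyclopropyl ring. On the imine side, N6 carries a methyl group, and C4 carries one hydrogen and a difluoroethyl group with both fluorines on its terminal carbon. The reaction as drawn: `C1CC1[N+:5](=[CH2:7])[O-:3].C/[N:6]=[CH:4]/CC(F)F>>C[N:6]1[O:3][N:5](C2CC2)[CH2:7][C@H:4]1CC(F)F`. The step drawn here, read from left to right, is a 1,3-dipolar cycloaddition of a nitrone to an imine. This way round is one of two ways in which these two partners could add; calculation alone does not settle which way such partners take in an experiment. Two bonds form: C7-C4 links the methylene end to the imine carbon, and O3-N6 links the nitrone oxygen to the imine nitrogen. C7-N5 drops to a single bond, and C4-N6 drops to a single bond. The product `C[N:6]1[O:3][N:5](C2CC2)[CH2:7][C@H:4]1CC(F)F` has a new five-membered ring of two nitrogens, one oxygen and two carbons. The formal charges on N5 and O3 are gone. O3 now bears both N5 and N6, and C4 is a stereocentre as drawn. Gas phase, electronic energies, barriers from the separated molecules; the geometries come from B3LYP-D3(BJ)/def2-SVP. From M06-2X/def2-TZVP to ωB97M-V/def2-TZVP this step's barrier goes from 21.8 kcal/mol to 20.2 kcal/mol: by -1.6 kcal/mol. The 65 steps of its class computed alike show -0.7 kcal/mol in the median for that change, eight of ten between -1.1 kcal/mol and -0.3 kcal/mol: this step lies under the lower end of that span. For a next step computed alike, put the ωB97M-V/def2-TZVP barrier at the M06-2X/def2-TZVP barrier plus the class's median, allowance 0.4 kcal/mol: of the steps counted, eight of ten or more bear that out. Taken as it is, this step's barrier at M06-2X/def2-TZVP misses the one at ωB97M-V/def2-TZVP by 1.6 kcal/mol; the sum with the median is 21.1 kcal/mol, 0.9 kcal/mol the distance left: outside the allowance. The 65 steps counted do not include this step.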